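Notes to self, cycloaddition of `Cl[c:7]1[cH:6][cH:4][cH:8]o1` and `[CH2:1]=[C:9](Br)C(=O)OC`.

Start with the ring in which everything happens: at the saddle point the reacting atoms C7, C6, C4, C8, C9 and C1 form a ring of six. Four of them come out of the furan, where C7 carries the chlorine and C8 sits on the other side of the ring oxygen. The remaining two are the alkene carbons of the acrylate: C1 is the methylene end, and C9 bears both the bromine and the ester group. With labels the whole step is `Cl[c:7]1o[cH:8][cH:4][cH:6]1.COC(=O)[C:9](Br)=[CH2:1]>>COC(=O)[C@:9]1(Br)[C@H:8]2O[C@:7](Cl)([CH:6]=[CH:4]2)[CH2:1]1`.

Reading the drawn structures: C7-C1 forms and C8-C9 forms, two new bonds, which tie the alkene across the furan. C7-C6 drops to a single bond, C4-C8 drops to a single bond, and C1-C9 drops to a single bond. C6-C4 rises to a double bond. The product `COC(=O)[C@@:9]1(Br)[CH2:1][C@@:7]2(Cl)[CH:6]=[CH:4][C@@H:8]1O2` is an oxygen-bridged bicycle, with the chlorine on the bridgehead C7 and the hydrogen on the bridgehead C8. The transition state located is the endo one, with the ester carbonyl group s-cis to the reacting C1-C9 double bond.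

Bookkeeping on the geometries: the saddle point and the minima on both sides were optimised at B3LYP-D3(BJ)/def2-SVP in the gas phase. Every other level below is a single point on those structures.

Questions I want answered when I come back to this page. How high is the barrier at the geometry's own level? What does each of the other three levels give for the same saddle point? How much energy is released on going to the bicycle, level by level? By how much does each level differ from the geometry's own?

Convention before any energy: what follows is electronic energy at B3LYP-D3(BJ)/def2-SVP in the gas phase wherever nothing else is named, with each barrier counted from the separated molecules.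

Barriers, taking the basis-set change and then the other two levels: with the saddle point and the minima on both sides kept as optimised at B3LYP-D3(BJ)/def2-SVP, the barrier in electronic energy above the separated molecules in the gas phase comes to 13.4 kcal/mol at B3LYP-D3(BJ)/def2-SVP, 12.6 kcal/mol at B3LYP-D3(BJ)/6-31G(d), 10.3 kcal/mol at PBE0-D3(BJ)/def2-SVP and 16.8 kcal/mol at ωB97X-D/def2-SVP.

Now the reaction energies. For the geometry's own level the calculation gives a reaction energy in electronic energy between the separate, relaxed molecules of the two sides at B3LYP-D3(BJ)/def2-SVP in the gas phase that comes to -13.6 kcal/mol. With the other basis set there is a reaction energy in electronic energy between the separate, relaxed molecules of the two sides at B3LYP-D3(BJ)/6-31G(d)//B3LYP-D3(BJ)/def2-SVP in the gas phase that comes to -16.2 kcal/mol. Next comes a reaction energy in electronic energy between the separate, relaxed molecules of the two sides at PBE0-D3(BJ)/def2-SVP//B3LYP-D3(BJ)/def2-SVP in the gas phase that comes to -21.6 kcal/mol. The remaining entry is a reaction energy in electronic energy between the separate, relaxed molecules of the two sides at ωB97X-D/def2-SVP//B3LYP-D3(BJ)/def2-SVP in the gas phase that comes to -17.9 kcal/mol.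

Finally the shifts of the barrier against the geometry's own level, same order. In electronic energy in the gas phase, the change from B3LYP-D3(BJ)/def2-SVP to B3LYP-D3(BJ)/6-31G(d)//B3LYP-D3(BJ)/def2-SVP moves the barrier, counted from the separated molecules, by 0.8 kcal/mol, which counts as about the same. In electronic energy in the gas phase, the change from B3LYP-D3(BJ)/def2-SVP to PBE0-D3(BJ)/def2-SVP//B3LYP-D3(BJ)/def2-SVP lowers the barrier, counted from the separated molecules, by 3.1 kcal/mol. In electronic energy in the gas phase, the change from B3LYP-D3(BJ)/def2-SVP to ωB97X-D/def2-SVP//B3LYP-D3(BJ)/def2-SVP raises the barrier, counted from the separated molecules, by 3.4 kcal/mol.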